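Structures, the acetyl(methyl)amino member and then the trifluoroacetyl member: `CC(=O)N(C)[C:3]1=[C:8](C(F)(F)F)[N:7](C)[C:10](=[O:6])[C:4]1=O>>CC(=O)N(C)[C:3](/[C:8](C(F)(F)F)=[N:7]/C)=[C:4]=O.[C-:10]#[O+:6]` and `C[N:7]1[C:10](=[O:6])[C:4](=[O:1])[C:3](C(=O)C(F)(F)F)=[C:8]1C(F)(F)F>>C/[N:7]=[C:8](\C(F)(F)F)[C:3](C(=O)C(F)(F)F)=[C:4]=[O:1].[C-:10]#[O+:6]`.

Taken from left to right as drawn, the one reaction is a loss of carbon monoxide from a pyrrole-2,3-dione to an imidoylketene and so is the other.

Same in both: the left-hand side is one molecule, a five-membered ring of one nitrogen and four carbons with two ring carbonyl groups, and the right-hand side is two molecules, an open chain plus carbon monoxide. Going round the ring on the left: N7 carries a methyl group, C10 and C4 are the two carbonyl carbons, with O6 on C10, C3 and C8 share the ring double bond, and C8 carries a trifluoromethyl group. On the right, the chain runs from N7 through C8 and C3 to C4, and C4 with its oxygen is the ketene end. Two bonds are gone, N7-C10 and C10-C4, so C10 and O6 stand apart as the carbon monoxide, with C10-O6 drawn as a triple bond. No pair of atoms is newly joined. N7-C8 rises to a double bond, C4-C3 rises to a double bond, and C3-C8 drops to a single bond.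

The one group that differs sits on C3 on both sides. In the acetyl(methyl)amino member it is joined through its nitrogen, which also bears a methyl group and an acetyl group. In the trifluoroacetyl member it is joined through its carbonyl carbon, which also bears a trifluoromethyl group. So the group stands directly on an atom whose bonds change, next to C4 and C8. C3 is bonded to neither N7 nor C10, the atoms of the two broken bonds apart from C4.

Only the level changes; the reaction energies stay electronic and in the gas phase; right-hand side less left-hand side, taken between the separate, relaxed molecules of the two sides: that is either member's reaction energy; reactants and products keep the structures optimised at B3LYP-D3(BJ)/def2-SVP, at whichever level their energy is computed; a difference of 1.0 kcal/mol or less is too close to call; above that, the lower reaction energy is the more negative or less positive one.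

The acetyl(methyl)amino member's reaction energy at M06-2X/def2-TZVP amounts to 30.0 kcal/mol, the trifluoroacetyl member's to 22.4 kcal/mol: the trifluoroacetyl member is lower in reaction energy by 7.6 kcal/mol.

At ωB97M-V/def2-TZVP, 30.1 kcal/mol is computed as the reaction energy of the acetyl(methyl)amino member, 22.5 kcal/mol as that of the trifluoroacetyl member; the two differ by 7.6 kcal/mol, with the trifluoroacetyl member the lower.

On paper, the trifluoroacetyl member's reaction forwards and the acetyl(methyl)amino member's backwards add up to an exchange, whose energy is the trifluoroacetyl member's reaction energy less the acetyl(methyl)amino member's.

Putting ωB97M-V/def2-TZVP in place of M06-2X/def2-TZVP shifts the acetyl(methyl)amino member's reaction energy by +0.1 kcal/mol and the trifluoroacetyl member's by +0.1 kcal/mol: the difference stays at -7.6 kcal/mol, the same to the tenth.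

Within the class (202 counted pairs from 139 reactions), this change of level shifts a reaction energy by 0.3 kcal/mol and the difference within a pair by 0.3 kcal/mol, median sizes; in eight pairs out of ten the difference changes by at most 0.7 kcal/mol; for the 144 pairs that can be ranked at M06-2X/def2-TZVP, the ranking at ωB97M-V/def2-TZVP is the same in 136, reversed in none and too close to call in 8; this pair was itself counted.

On a further pair from this class, carry the difference at M06-2X/def2-TZVP over unchanged; eight times out of ten the difference at ωB97M-V/def2-TZVP lies within 0.7 kcal/mol of that; of the 144 ranked pairs the ranking survives in 136; here the difference is no steadier than a single reaction energy, whose median shift is 0.3 kcal/mol against 0.3 kcal/mol; the counts compare one setting with the other and give no verdict on either level.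

The rule holds exactly here: the difference is the same to the tenth at both settings; the trifluoroacetyl member stays the lower member, at M06-2X/def2-TZVP and at ωB97M-V/def2-TZVP.

How often such an estimate holds was counted on some computed cases of the class; for further cases it may hold less often.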